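The bonds to be made and broken are read from `C[C:4]#[N+:5][N-:7]/[C:1](C)=[N:6]/c1ccccc1>>C[c:4]1[n:5][n:7][c:1](C)[n:6]1-c1ccccc1`. As drawn, from left to right, this step is a ring closure of an N-imidoyl nitrile imine to a 4H-1,2,4-triazole. C4-N6 is the one bond that has to be made, and no drawn bond has to be broken outright; the other changes are changes of bond order within the new ring. The reactant is an open chain. Its nitrile imine unit consists of C4, N5 and N7, with C4-N5 drawn as a triple bond, a formal positive charge on N5 and a formal negative charge on N7. N7-C1 is a single bond to the imidoyl carbon, and C1-N6 is a double bond to the imine nitrogen. A methyl group sits at C4, a second methyl group at C1 and a phenyl group at N6. C4 and N6 are the two reacting atoms, so the new bond closes a ring of five atoms. The product is a neutral triazole with three ring nitrogens and two ring carbons, and it carries no formal charges. Written with alternating single and double bonds, its ring has C4-N5 as a double bond. In that form, N7-C1 rises to a double bond and C1-N6 drops to a single bond. In this class one molecule becomes another; a single level serves throughout, B3LYP-D3(BJ)/def2-SVP in the gas phase, for geometries and harmonic frequencies too; for both reaction energies the reactant side's energy is taken off the product side's: a difference between the reactant and the product, each at its lowest located minimum. The electronic reaction energy of this step, -52.0 kcal/mol, becomes -49.8 kcal/mol with zero-point energy: the correction amounts to +2.2 kcal/mol. The correction is a change in zero-point energy, the energy that every vibration keeps even at absolute zero: no molecule is gained or lost here, so the correction reflects stiffer or softer vibrations, not more or fewer of them. Over all 14,077 computed steps in which one molecule becomes another, whatever their class, none larger than 26 non-hydrogen atoms, the middle one of the corrections is 0.0 kcal/mol; four in five stay between -0.9 kcal/mol and +1.8 kcal/mol; for any such step of a class not counted here the electronic reaction energy stands as the estimate; margin 1.8 kcal/mol. In this one class 33 steps are counted: median correction +2.3 kcal/mol, four fifths of them between +2.1 kcal/mol and +2.9 kcal/mol; this step's own correction lies inside that range. The class's rule gives a further step's reaction energy with zero-point energy as its electronic reaction energy plus 2.3 kcal/mol, give or take 0.6 kcal/mol, as far as that range reaches from the median; a margin here is on the correction alone, not on the reaction energy's own accuracy. Worked on this step, the rule by the count of molecules keeps -52.0 kcal/mol; computed: -49.8 kcal/mol; 2.2 kcal/mol apart, outside the count's margin of 1.8 kcal/mol. By the class's median, -52.0 kcal/mol plus 2.3 kcal/mol, the estimate for this step is -49.7 kcal/mol: a gap of 0.1 kcal/mol to the computed -49.8 kcal/mol, inside the class's margin of 0.6 kcal/mol; on this step the class's rule is the closer of the two. With the geometries unchanged, a better level, ωB97M-V/def2-TZVP, gives this step an electronic reaction energy of -59.3 kcal/mol.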